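`C1CC1[B:3](C1CC1)[C@H:1]1[CH:7]=[CH:6][CH:5]=[CH:4]1`

I read the drawing. B3 carries two cyclopropyl groups. Its third bond goes to C1. C1 is a ring carbon with one hydrogen, and it is the one saturated carbon of a five-membered ring. C7 and C4 are its ring neighbours. C7-C6 and C5-C4 are the ring's double bonds. I write the step out: `C1CC1[B:3](C1CC1)[C@H:1]1[CH:7]=[CH:6][CH:5]=[CH:4]1>>C1CC1[B:3](C1CC1)[C@H:7]1[CH:6]=[CH:5][CH:4]=[CH:1]1`.

As drawn, from left to right, this step is a [1,5]-sigmatropic shift of a boryl group around a cyclopentadiene ring. The molecules on the two sides of this step are the same, though atoms have changed places: the step is degenerate.

I commit to the bonds. B3-C7 forms and B3-C1 breaks. As drawn, C1-C4 and C6-C5 each rise to a double bond, and C7-C6 and C5-C4 each drop to a single bond.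

Before any number, I set down the forecast. The forecaster reasoned that the empty orbital on boron should make the migration easy. The forecaster pictured boron bound partly to C1 and C7 at once at the transition state. The forecaster expected the compact ring to keep the journey of the boron short. From these two things it reasoned that the barrier should be low. The forecaster argued that identical ends must give a symmetric profile. It concluded that the transition state should be central. The forecaster concluded that B3-C7 and B3-C1 should change together. The forecaster assumed one concerted stage for the whole path.

Now the path. What follows is electronic energy at B3LYP-D3(BJ)/def2-SVP in the gas phase wherever nothing else is named, with each barrier counted from the minimum at the reactant end of the path. The bond orders are of Wiberg's kind, in the IAO basis and the charges are IAO charges.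

At B3 the two bonds to watch are B3-C7 and B3-C1: at 1% of the stretch of the path in which the bonds change the electronic energy at B3LYP-D3(BJ)/def2-SVP in the gas phase is 1.1 kcal/mol above the minimum at the reactant end of the path, with B3-C7 at 2.24 Å (bond order 0.15), B3-C1 at 1.62 Å (0.85).

Next I need the top of the path. Where does the transition state lie? The transition state lies at 52% of the stretch of the path in which the bonds change. The blind forecast that the transition state would be central holds: judged by how far the bond changes have come at the transition state, 55% on average (under 40% early, over 60% late), the transition state is central; the per cent of the stretch says where it lies on the way, which is another measure.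

Now I want the height. How high is the barrier? The calculation gives a barrier of 7.2 kcal/mol in electronic energy above the minimum at the reactant end of the path at ωB97M-V/def2-TZVP//B3LYP-D3(BJ)/def2-SVP in the gas phase. The path itself has a barrier of 7.3 kcal/mol in electronic energy above the minimum at the reactant end of the path at B3LYP-D3(BJ)/def2-SVP in the gas phase. The blind forecast of 12.0 kcal/mol for the barrier in electronic energy above the minimum at the reactant end of the path at B3LYP-D3(BJ)/def2-SVP in the gas phase came out 4.7 kcal/mol too high.

I move on to the two boron bonds. Do B3-C7 and B3-C1 change together or one after the other? B3-C7 reaches half of its change at 47% of the stretch of the path in which the bonds change; B3-C1 reaches half of its change at 53% of that stretch. The blind forecast that the two bonds would change together along the path comes close, and the numbers lean against it only if it is taken strictly: they put B3-C7 slightly ahead, though not by enough on every measure for a firm call.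

Now the shape of the path. The forecast that the path would run in one stage holds: the path has a single stage.

Last I go back to boron. I take B3-C7 and B3-C1 once more: at 97% of the stretch of the path in which the bonds change the electronic energy at B3LYP-D3(BJ)/def2-SVP in the gas phase is 3.2 kcal/mol above the minimum at the reactant end of the path, with B3-C7 at 1.62 Å (bond order 0.85), B3-C1 at 2.27 Å (0.15). At 97% of that stretch the path is not yet at its end: the energy there lies 3.2 kcal/mol above the minimum at the product end of the path. The step has a reaction energy in electronic energy between the minima at the two ends of the path at B3LYP-D3(BJ)/def2-SVP in the gas phase that comes to 0.0 kcal/mol.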